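Nitrone plus alkene, notes for later. Start from the drawing: `C1C[N+:6]([O-:4])=[CH:9]C1.C[C:8](CO)=[CH2:5]>>C[C@:8]1(CO)[C@@H:9]2CCC[N:6]2[O:4][CH2:5]1`. On the left stands `C1C[N+:6]([O-:4])=[CH:9]C1`, a five-membered ring with three methylene groups. N6 carries the positive charge and is also bonded to O4, which carries the negative charge. C9 sits next to N6 in the ring, joined to it by the double bond, and it bears one hydrogen and a ring methylene. The partner is `C[C:8](CO)=[CH2:5]`. Its C8 bears a methyl group and a hydroxymethyl group, C5 is a plain methylene end, and C8-C5 is the double bond. C8 is the substituted end that has to bond to C9, and C5 is the methylene end that has to bond to O4.

The product is `C[C@@:8]1(CO)[CH2:5][O:4][N:6]2CCC[C@H:9]21`. Two bonds form, C9-C8 and O4-C5. C9-N6 drops to a single bond, and C8-C5 drops to a single bond. C8 keeps its methyl and hydroxymethyl groups and ends up with four carbon neighbours. The two rings of the product share C9-N6. The step drawn here, read from left to right, is a 1,3-dipolar cycloaddition of a nitrone to an alkene. The calculated path is the endo one, with the methyl group as the reference group, and at the transition state the reacting atoms form a ring of five atoms.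

The level is B3LYP-D3(BJ)/def2-SVP in the gas phase, the energies are given in electronic energy and a barrier is counted from the complex of the two partners, unless something else is named. Also, bond orders are Wiberg bond orders in the IAO basis. The pairs to watch are C9 with C8 and O4 with C5: 1% into the stretch of the path in which the bonds change, the electronic energy at B3LYP-D3(BJ)/def2-SVP in the gas phase stands at 12.0 kcal/mol above the complex of the two partners; C9-C8 is 2.79 Å long (bond order 0.04), O4-C5 is 2.53 Å long (0.06).

Where on the path does the transition state lie? The transition state comes at 54% of the stretch of the path in which the bonds change. How far have the two forming bonds come there? At the transition state the two forming bonds stand, on average, at 43% of their change in bond order; under 40% counts as early and over 60% as late, so it is central; the per cent of the stretch measures something else, the place on the way. And how high does the climb go? The calculation gives a 25.3 kcal/mol barrier at B3LYP-D3(BJ)/def2-SVP in the gas phase, in electronic energy, above the complex of the two partners. Next to it stands a 26.8 kcal/mol barrier at ωB97M-V/def2-TZVP//B3LYP-D3(BJ)/def2-SVP in the gas phase, in electronic energy, above the complex of the two partners.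

Do C9-C8 and O4-C5 change together, or one after the other? Along the path O4-C5 and C9-C8 change together. At what place on the path has each of them made half of its change? C9-C8 has made half of its change by 59% of the stretch of the path in which the bonds change, and O4-C5 has made half of its change by 59% of that stretch.

Now the same two pairs of atoms, C9 with C8 and O4 with C5: 73% into the stretch of the path in which the bonds change, the electronic energy at B3LYP-D3(BJ)/def2-SVP in the gas phase stands at 19.4 kcal/mol above the complex of the two partners; C9-C8 is 1.95 Å long (bond order 0.68), O4-C5 is 1.81 Å long (0.67). The point at 73% of that stretch is not the path's end: its energy stands 33.1 kcal/mol above the minimum at the product end of the path. The step has a reaction energy of -13.7 kcal/mol at B3LYP-D3(BJ)/def2-SVP in the gas phase, in electronic energy, between the minima at the two ends of the path.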